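`C[S@+:3]([CH2-:2])[CH2:5][CH2:7]c1cccc(F)c1`

Around the reacting atoms the drawing shows this: sulfur S3 carries a methyl group, the negatively charged methylene carbon C2 and the methylene carbon C5, and C5 is bonded to C7, a benzylic carbon bearing a fluorinated aryl ring. The reaction as drawn is `C[S@+:3]([CH2-:2])[CH2:5][CH2:7]c1cccc(F)c1>>C[S:3][CH3:2].Fc1cccc([CH:7]=[CH2:5])c1`.

The step drawn here, read from left to right, is an alpha',beta elimination of a free sulfonium ylide over five centres, the ylide carbon taking the beta hydrogen, giving an alkene and a sulfide.

The left side is one molecule, with a positive charge on S3, a negative charge on C2 and no net charge overall. S3 is drawn with a defined configuration. C5 carries two hydrogens, and so does C7, with H7 as one of its pair. The fluorine stands meta to the ring carbon that bears C7. The right side is two neutral molecules. One is dimethyl sulfide, `C[S:3][CH3:2]`, in which S3 has two methyl groups: C2 is one of these methyls, and H7 is its third hydrogen. The other is a styrene, `[CH2:5]=[CH:7]c1cccc(F)c1`, in which C7 bears the aryl ring and one hydrogen, and C5 is the terminal methylene carbon of the vinyl group. H7 passes from C7 to C2: H7-C2 is new and H7-C7 is gone. C5-S3 breaks, and C7-C5 rises to a double bond.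

Only the level of the energy changes: the geometries are those of B3LYP-D3(BJ)/def2-SVP; the comparison is of electronic energies in the gas phase; each reaction energy is taken between the separate, relaxed molecules of the two sides.

This step's reaction energy reads -32.8 kcal/mol at B3LYP-D3(BJ)/def2-SVP and -30.3 kcal/mol at B3LYP-D3(BJ)/def2-TZVP; that is a shift of +2.5 kcal/mol.

In this class, with 50 steps counted, shifts run from +0.7 kcal/mol to +2.6 kcal/mol in eight cases of ten, with a median of +2.0 kcal/mol; this step is among those counted and lies inside that span.

With a further step of this class in hand, the class's rule gives its reaction energy at B3LYP-D3(BJ)/def2-TZVP as the one at B3LYP-D3(BJ)/def2-SVP plus 2.0 kcal/mol; the margin is 1.3 kcal/mol, as far as that span reaches from the median; what the margin covers is the shift's spread among the counted steps, not the error of either level.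

For this step the rule yields -32.8 kcal/mol plus 2.0 kcal/mol, that is -30.8 kcal/mol; at B3LYP-D3(BJ)/def2-TZVP the calculation gives -30.3 kcal/mol, 0.5 kcal/mol away, inside the margin.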